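In `CO/[CH:1]=[C:10](C(F)(F)F)/[CH:4]=[CH:2]\[CH:5]=[CH:8]/[CH3:11]>>CO[CH2:1]/[C:10](C(F)(F)F)=[CH:4]\[CH:2]=[CH:5]/[CH:8]=[CH2:11]`, a methoxy group sits on C1, which carries one hydrogen besides, and its neighbour C10 bears a trifluoromethyl group. At the other end of the chain, C11 is a methyl carbon joined to C8, and H11 is one of its three hydrogens. Between these ends, C4, C2, C5 and C8 each carry one hydrogen and no other group. The reactant is an open chain of seven carbons, in the sequence C1, C10, C4, C2, C5, C8, C11, with three double bonds that alternate with single bonds. In the reaction H11 moves from one end of the chain to the other: H11-C11 breaks and H11-C1 forms. Each of C10-C1, C2-C4 and C8-C5 drops to a single bond, and each of C4-C10, C5-C2 and C11-C8 rises to a double bond. In the product, C1 bears two hydrogens, one of them the former H11, beside the methoxy group, and C11 is a methylene end.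

47 reactions that we have computed ourselves make up a card (a summary in numbers, counted over reactions of one class) of this reaction's class: each is, as drawn, a [1,7]-sigmatropic hydrogen shift; these reactions all start from a hepta-1,3,5-triene with one group, at position 3, or a hepta-1,3,5-triene with two groups, at positions 1 and 2, or 2 and 7, and bear the hydrogen that shifts on carbon 7 of that chain; where a reaction has more than one path, the card counts the one that forms the new double bonds in the (E) and (Z) forms. The setting: electronic energy, ωB97M-V/def2-TZVP//B3LYP-D3(BJ)/def2-SVP, the gas phase; a barrier is measured from the minimum at the reactant end of the path. The card's barriers: median 23.9 kcal/mol; eight in ten from 23.0 kcal/mol to 27.1 kcal/mol. As an estimate for a member left out, the median of the others has a mean absolute error of 1.3 kcal/mol; for 70% of the members it lies within two kcal/mol. The card's estimate for this reaction, made without it, comes to 23.8 kcal/mol. 27.4 kcal/mol is the barrier from this reaction's own calculation. Held against the range that eight in ten of the card's barriers fill, this barrier lies over its upper end. By 3.6 kcal/mol the estimate is too low: a miss larger than the card's mean error, 1.3 kcal/mol. At the saddle point, in eight of ten of the card's reactions H11-C1 measures between 1.35 Å and 1.39 Å; the card's estimate is 1.37 Å, the calculated length 1.34 Å; in eight of ten of the card's reactions H11-C11 measures between 1.36 Å and 1.39 Å; the card's estimate is 1.37 Å, the calculated length 1.40 Å.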